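The two partners are `[CH2:7]=[CH2:9]` and `[O:2]=[CH:6]NO`. In the first, C7 and C9 are the two carbons of a double bond, and each carries only hydrogens; H7 sits on C7 and H9 on C9. In the second, C6 is a carbonyl carbon, doubly bonded to O2, bearing one hydrogen of its own and a nitrogen that in turn carries a hydroxyl group.

Which bonds must change to reach `[CH:7]#[CH:9]` and `[OH:2][CH2:6]NO`? C9-H9 breaks and C7-H7 breaks. C6-H9 forms and O2-H7 forms. Between the two carbons that give up hydrogen, C9-C7 rises to a triple bond, and C6-O2 drops to a single bond. The reacting atoms form a ring of six atoms at the transition state.

What would one expect from the structures alone? The forecaster reasoned that taking two hydrogens from the alkene costs more than adding them across the carbonyl group returns. It reasoned that the nitrogen on the carbonyl carbon would make that carbon a poor taker of a hydride-like hydrogen. The transition state should therefore be late. The forecaster thought that breaking two vinylic bonds to hydrogen on top of that cost should push the barrier very high.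

On timing, the forecaster argued that the hydrogen going to oxygen would travel as a proton toward a lone pair and would be the easier motion. The hydrogen going to carbon was expected to move with hydride character and to lag. C7-H7 should then change before C6-H9, and the path would run in two stages.

Now the conventions. For the energies, unless something else is named, an energy here is an electronic energy at B3LYP-D3(BJ)/def2-SVP in the gas phase, and a barrier is counted from the complex of the two partners. For the bonds, by bond order is meant the Wiberg bond order in the IAO basis, by charge the IAO charge.

Where do the four hydrogen-bearing contacts stand in the opening part of the stretch? There, 24% into the stretch of the path in which the bonds change, the electronic energy at B3LYP-D3(BJ)/def2-SVP in the gas phase stands at 48.5 kcal/mol above the complex of the two partners; C6-H9 is 1.60 Å long (bond order 0.14), O2-H7 is 1.54 Å long (0.12), C9-H9 is 1.12 Å long (0.80), C7-H7 is 1.10 Å long (0.81).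

The next thing to look at is the top of the profile and the place of the two hydrogens between their old and new partners. In the calculation, the transition state lies at 49% of the stretch of the path in which the bonds change. Just beyond it, 51% into the stretch of the path in which the bonds change, the electronic energy at B3LYP-D3(BJ)/def2-SVP in the gas phase stands at 75.5 kcal/mol above the complex of the two partners; C6-H9 is 1.23 Å long (bond order 0.61), O2-H7 is 1.12 Å long (0.57), C9-H9 is 1.46 Å long (0.32), C7-H7 is 1.47 Å long (0.31).

How high is the top? The path's own level yields a barrier in electronic energy above the complex of the two partners at B3LYP-D3(BJ)/def2-SVP in the gas phase that comes to 75.7 kcal/mol. A single-point energy on the same geometries yields a barrier in electronic energy above the complex of the two partners at ωB97M-V/def2-TZVP//B3LYP-D3(BJ)/def2-SVP in the gas phase that comes to 77.2 kcal/mol. Against the height, the blind forecast of 65.0 kcal/mol for the barrier in electronic energy above the complex of the two partners at B3LYP-D3(BJ)/def2-SVP in the gas phase lies 10.7 kcal/mol under the calculated value.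

Where on the way from reactants to products does the saddle point belong? The blind forecast that the transition state would be late holds: judged by how far the bond changes have come, the transition state is late.

Do the two bonds of the alkene to hydrogen part company in turn? The computed bond orders say that along the path C9-H9 and C7-H7 change together.

Now the sequence of the two transfers. The blind forecast that C7-H7 would change before C6-H9 along the path stays open: the calculation does not settle it.

As to the form of the path as a whole, the forecast that the path would run in two stages does not hold: the path has a single stage.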